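The reactant `[CH2:4]=[N+:5]([CH2-:6])C` has N5 between two methylene ends, C4 and C6, and a methyl group on N5; as drawn, N5 carries a positive charge and C6 a negative one. In one member it meets the alkyne `C[C:3]#[C:2]c1c(F)c(F)c(F)c(F)c1F`, with a methyl group on C3 and a pentafluorophenyl group on C2. In the other it meets the alkyne `C[C:3]#[C:2]CCC`, with the same methyl group on C3 and a propyl group on C2. The reaction as drawn for the pentafluorophenyl member is `C[N+:5](=[CH2:4])[CH2-:6].C[C:3]#[C:2]c1c(F)c(F)c(F)c(F)c1F>>C[N:5]1[CH2:4][C:3](C)=[C:2](c2c(F)c(F)c(F)c(F)c2F)[CH2:6]1`. C4-C3 and C6-C2 form, C4-N5 drops from a double to a single bond, and a ring of five atoms closes around N5, with C3-C2 left as the ring's double bond. The group that differs stands directly on C2, which forms a new bond to C6; C3, next to it, forms a new bond to C4. The atom bound to C2 is a ring carbon flanked by two fluorine-bearing carbons in one member, and a methylene carbon in the other.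

The forecaster reasoned that the electron-poor pentafluorophenyl ring should lower the empty orbital of the alkyne and make it a stronger acceptor for C6. The forecaster reasoned that the propyl group would raise that orbital and would give no conjugative help at the transition state. The forecaster assumed that the alkyne would bend about equally in both members, and it concluded that the interaction term should decide the difference. The forecaster concluded that the pentafluorophenyl member would have the lower barrier, and it judged that a definite gap would separate the two.

Unless something else is named, barriers are counted from the complex of the two partners and given in electronic energy, in the gas phase, at ωB97M-V/def2-TZVP//B3LYP-D3(BJ)/def2-SVP. The blind forecast that the pentafluorophenyl member would have the lower barrier holds: the barrier in electronic energy above the complex of the two partners at ωB97M-V/def2-TZVP//B3LYP-D3(BJ)/def2-SVP in the gas phase for the propyl member, 6.7 kcal/mol, is higher than that for the pentafluorophenyl member, 3.8 kcal/mol. On the size of the difference, the blind forecast of 5.0 kcal/mol for the gap by which the pentafluorophenyl member would lie below the other, both barriers taken in electronic energy above the complex of the two partners at ωB97M-V/def2-TZVP//B3LYP-D3(BJ)/def2-SVP in the gas phase, came out 2.1 kcal/mol too large. In the calculation, the barrier in electronic energy above the complex of the two partners at ωB97M-V/def2-TZVP//B3LYP-D3(BJ)/def2-SVP in the gas phase of the propyl member lies 2.9 kcal/mol above that of the pentafluorophenyl member.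

The transition states come next. The charges are IAO charges and the bond orders are of Wiberg's kind, in the IAO basis, at B3LYP-D3(BJ)/def2-SVP. The transition state is early in both members. The bond to look at now is C6-C2, which ends on the carbon that carries the varied group. C6-C2 at the transition state of the propyl member, 2.50 Å, is shorter than that bond at the transition state of the pentafluorophenyl member, 2.67 Å. The other forming bond, C4-C3, ends on the neighbouring carbon. C4-C3 at the transition state of the propyl member, 2.51 Å, is longer than that bond at the transition state of the pentafluorophenyl member, 2.43 Å. Inside each saddle point the two distances can be set against each other as well. C6-C2 at the transition state of the pentafluorophenyl member, 2.67 Å, is longer than C4-C3, 2.43 Å. C4-C3 at the transition state of the propyl member, 2.51 Å, and C6-C2, 2.50 Å, are about the same, and at the transition state of the propyl member, C6-C2 and C4-C3 are about equally far along.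

Now the reacting carbons and their charges. The charge on C3 at the transition state of the propyl member, -0.09 e, is more negative than that at the transition state of the pentafluorophenyl member, -0.02 e. The two members are about the same in the charge on C4, the charge on C6 and the charge on C2, all at the transition state. At the end of the path stands the ring product, and the reaction energy in electronic energy between the minima at the two ends of the path at ωB97M-V/def2-TZVP//B3LYP-D3(BJ)/def2-SVP in the gas phase for the pentafluorophenyl member, -81.5 kcal/mol, is lower than that for the propyl member, -78.7 kcal/mol. The pentafluorophenyl member also has a 2.5 kcal/mol barrier in electronic energy above the complex of the two partners at B3LYP-D3(BJ)/def2-SVP in the gas phase for the pentafluorophenyl member. The propyl member has a 5.5 kcal/mol barrier in electronic energy above the complex of the two partners at B3LYP-D3(BJ)/def2-SVP in the gas phase for the propyl member.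

How does the barrier in this pair go with the C6-C2 distance at the transition state?

In this pair the lower barrier in electronic energy above the complex of the two partners at ωB97M-V/def2-TZVP//B3LYP-D3(BJ)/def2-SVP in the gas phase goes with the longer C6-C2 distance at the transition state.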